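Start with what the drawing shows you: `CCCC[N@H+:7](Cc1nnnn1C(C)(C)CC(C)(C)C)[C@:5](Oc1ccccc1)(OC(C)(C)C)[O-:4].[nH:3]1[c:8](cccc1)=[O:1]>>CC(C)(C)O[C@@:5](Oc1ccccc1)([N:7](Cc1nnnn1C(CC(C)(C)C)(C)C)CCCC)[OH:4].c1[c:8]([n:3]ccc1)[OH:1]`. What sits on the reacting atoms? N7 carries a butyl chain, a methylene link to the tetrazole ring and H7, and it bears the positive charge. Right beside it stands C5, which holds O4 with its negative charge, a phenoxy group and a tert-butoxy group. In the pyridone, H3 sits on the ring nitrogen N3, and the neighbouring ring carbon C8 carries O1. As drawn, the step is a proton relay via 2-pyridone that turns a zwitterionic tetrahedral adduct into the neutral one.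

Which bonds have to change? Two bonds form, O4-H3 and H7-O1, and two break, N7-H7 and N3-H3. In the product, the former H3 sits on O4 and the former H7 on O1, and neither nitrogen carries a hydrogen. So what is open? You have two protons between four heavy atoms, and the drawing says nothing about where each one stands at the saddle point.

Take the two forming bonds. How do they compare? H7-O1 at the saddle point, 1.33 Å, is longer than O4-H3, 1.06 Å. And the two breaking bonds? N3-H3 in the transition structure, 1.51 Å, is longer than N7-H7, 1.18 Å. For comparison, you have N7-H7 at 1.04 Å at the path's start and N3-H3 measuring 1.04 Å in the path's first minimum. Against those stand O4-H3 measuring 1.00 Å at the path's product end and H7-O1 measuring 1.00 Å at the path's end.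

What do the bond orders tell you? GFN2-xTB yielded the bond orders, of Wiberg's kind. The saddle point has a bond order of 0.64 for O4-H3 at the saddle point and a bond order of 0.32 for H7-O1. On the breaking side you find a bond order of 0.56 for N7-H7 and a bond order of 0.21 for N3-H3. The two carbon-oxygen bonds beside the protons show a bond order of 1.09 for C5-O4 and a bond order of 1.31 for O1-C8.

Now, how high is the barrier? The zero is the reactant-side minimum, in gas-phase electronic energy, unless said otherwise; at the start of the path the molecules lie together as one complex. The energies and coordinates were obtained with the neural network potential OrbMol v2. The climb comes out as a 7.6 kcal/mol barrier. And where does the step finish? The product side comes with a 1.9 kcal/mol reaction energy between the two end minima, with the products together as one complex. A single initial conformer stands behind the barrier. The potential was trained to match ωB97M-V in def2-TZVPD. The energy of the saddle point was lowered by three tenths of a kcal/mol, to match DFT on similar steps.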